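`C/[N:9]=[C:3](\O)[C@@H:7](C)[C:4]#N`

Bonds to track in this step: N9-C4 forms and C7-C4 breaks. The whole change is `C/[N:9]=[C:3](\O)[C@@H:7](C)[C:4]#N>>C[N:9]([C:4]#N)/[C:3](O)=[CH:7]\C`.

Reading the reactant `C/[N:9]=[C:3](\O)[C@@H:7](C)[C:4]#N`: C3 carries a hydroxyl group, is doubly bonded to N9 and singly bonded to C7. N9 has a methyl group. C7 holds a methyl group, a hydrogen and the cyano carbon C4. In the product `C[N:9]([C:4]#N)/[C:3](O)=[CH:7]\C` the cyano group stands on N9, and N9 still has its methyl group and its link to C3. C7-C3 rises to a double bond. C3-N9 drops to a single bond. So the cyano group moves from one end of the C7, C3, N9 chain to the other end, and the double bond moves the opposite way along the same chain.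

At the saddle point the reacting atoms N9, C3, C7 and C4 form a ring of four atoms. The saddle point and the minima on both sides of it were optimised at B3LYP-D3(BJ)/def2-SVP in the gas phase; the other levels are single points on those structures.

Questions for myself. How high is the barrier for handing a cyano group across this ring? How far does the number depend on the level that is named with it? What does the reaction energy come to at each level?

Convention for these notes: unless something else is named, an energy here is an electronic energy at B3LYP-D3(BJ)/def2-SVP in the gas phase, and a barrier is counted from the minimum at the reactant end of the path.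

Barriers, all three levels side by side: with the saddle point and the minima on both sides kept as optimised at B3LYP-D3(BJ)/def2-SVP, the barrier in electronic energy above the minimum at the reactant end of the path in the gas phase comes to 60.0 kcal/mol at B3LYP-D3(BJ)/def2-SVP, 64.5 kcal/mol at M06-2X/def2-TZVP and 64.3 kcal/mol at ωB97M-V/def2-TZVP.

Reaction energies next, in the same order of levels. For the geometry's own level the calculation gives a reaction energy in electronic energy between the minima at the two ends of the path at B3LYP-D3(BJ)/def2-SVP in the gas phase that comes to 10.7 kcal/mol. The second entry is a reaction energy in electronic energy between the minima at the two ends of the path at M06-2X/def2-TZVP//B3LYP-D3(BJ)/def2-SVP in the gas phase that comes to 12.2 kcal/mol. The third entry is a reaction energy in electronic energy between the minima at the two ends of the path at ωB97M-V/def2-TZVP//B3LYP-D3(BJ)/def2-SVP in the gas phase that comes to 14.1 kcal/mol.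

Now the shifts of the barrier against the geometry's own level. Going from B3LYP-D3(BJ)/def2-SVP to M06-2X/def2-TZVP//B3LYP-D3(BJ)/def2-SVP, in electronic energy in the gas phase, raises the barrier, counted from the minimum at the reactant end of the path, by 4.6 kcal/mol. Going from B3LYP-D3(BJ)/def2-SVP to ωB97M-V/def2-TZVP//B3LYP-D3(BJ)/def2-SVP, in electronic energy in the gas phase, raises the barrier, counted from the minimum at the reactant end of the path, by 4.4 kcal/mol.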